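`N#CC[N:5]=[N+:1]=[N-:7].Fc1ccccc1C[C:8]#[CH:2]`

Two bonds have to be made, N5-C8 and N7-C2, and no bond has to be broken outright: the atoms that start out bonded to each other stay bonded. Let us put the whole reaction on the board: `N#CC[N:5]=[N+:1]=[N-:7].Fc1ccccc1C[C:8]#[CH:2]>>N#CC[n:5]1[n:1][n:7][cH:2][c:8]1Cc1ccccc1F`.

On the left we have the azide chain. N5 carries the methylene group that bears the cyano group, N1 stands in the middle with the formal plus charge, and N7 stands at the terminus with the formal minus charge. Then comes the alkyne. C2 is the terminal carbon with its hydrogen, and C8 carries the methylene group that leads to the benzene ring, whose fluorine sits on the ring carbon next to the one holding that methylene group.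

On the right of the arrow stands a five-membered ring. Walking round it we pass N5, N1, N7, C2 and C8, and then we are back at N5. C2 keeps its hydrogen there, C8 keeps its methylene link, and N5 keeps its cyano-bearing group. N5-N1 and N1-N7 are drawn double in the azide and C8-C2 triple in the alkyne, and on the right each of them is a bond of the ring.

As drawn, from left to right, this step is a 1,3-dipolar cycloaddition of an azide to an alkyne.

Two conventions go up in the corner of the board, and then we walk the path from the reactant end. Unless the sentence names something else, read every energy as electronic energy at B3LYP-D3(BJ)/def2-SVP in the gas phase and every barrier as measured from the complex of the two partners. Also, bond orders are Wiberg bond orders in the IAO basis.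

Where on the path does the transition state lie? The transition state comes at 29% of the stretch of the path in which the bonds change. Now we look at N5 facing C8 and N7 facing C2: the point at 29% of the stretch of the path in which the bonds change has an electronic energy at B3LYP-D3(BJ)/def2-SVP in the gas phase of 17.4 kcal/mol above the complex of the two partners, with 2.26 Å for N5-C8 (bond order 0.24), 2.11 Å for N7-C2 (0.33).

How high is the barrier for this pair of partners? We have a barrier of 17.4 kcal/mol above the complex of the two partners, in electronic energy at B3LYP-D3(BJ)/def2-SVP in the gas phase, and beside it stands a barrier of 22.5 kcal/mol above the complex of the two partners, in electronic energy at ωB97M-V/def2-TZVP//B3LYP-D3(BJ)/def2-SVP in the gas phase.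

How far have the two forming bonds come at the transition state, going by their bond orders? The two forming bonds have made 22% of their change in bond order at the transition state, on average: by that measure (under 40% early, over 60% late) it is early; where it lies on the way, in per cent of the stretch, is another measure. The path has a single stage.

Then we go back to N5-C8 and N7-C2 at a point on the other side of the barrier: the point at 74% of the stretch of the path in which the bonds change has an electronic energy at B3LYP-D3(BJ)/def2-SVP in the gas phase of 21.2 kcal/mol below the complex of the two partners, with 1.80 Å for N5-C8 (bond order 0.83), 1.55 Å for N7-C2 (1.04).

The point at 74% of that stretch is not the path's end: its energy stands 47.8 kcal/mol above the minimum at the product end of the path. For the whole path the calculation finds a -69.0 kcal/mol reaction energy between the minima at the two ends of the path, in electronic energy at B3LYP-D3(BJ)/def2-SVP in the gas phase.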